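In `N#C/[CH:8]=[CH:1]/[CH:6]=[CH2:7].CO/[CH:2]=[CH:5]/C#N>>CO[C@H:2]1[CH2:7][CH:6]=[CH:1][C@@H:8](C#N)[C@@H:5]1C#N` the bonds to be made are C7-C2 and C8-C5. As drawn, from left to right, this step is a Diels-Alder reaction. The diene is a chain of four carbons, C8, C1, C6 and C7, drawn with a double bond at each end and a single bond in the middle. C8 carries a cyano group and one hydrogen, drawn trans to the rest of the chain, and C7 is a methylene end. The other molecule is an alkene of two carbons, C2 and C5. C2 carries a methoxy group and C5 a cyano group, each beside one hydrogen, with the two groups drawn trans. In the same step, C1-C8 drops to a single bond, C7-C6 drops to a single bond and C2-C5 drops to a single bond, while C6-C1 rises to a double bond. The product is a ring of six carbons, in which C2 now bears the methoxy group and a ring methylene at C7 as neighbour, and C8 and C5 are neighbouring ring carbons with a cyano group each. The drawing fixes the configuration at C2, C5 and C8. The two barriers are taken from the separated molecules; one level serves throughout, B3LYP-D3(BJ)/def2-SVP in the gas phase, for geometries and harmonic frequencies too; in this class two molecules meet at the saddle point. The transition state computed for this step is the exo one. No vibration is ever at rest; what all of them keep at absolute zero is the zero-point energy, and its change enters the barrier. The electronic barrier of this step, 21.3 kcal/mol, becomes 22.6 kcal/mol with zero-point energy: the correction amounts to +1.3 kcal/mol. Four in five of 3,922 counted steps of the class show a correction from +1.3 kcal/mol to +2.1 kcal/mol, median +1.7 kcal/mol; this step's correction lies at the lower end of that range. With only the electronic barrier of a further step in hand: add 1.7 kcal/mol, keep 0.4 kcal/mol as margin; at least four of five counted steps lay inside. On this step the rule predicts 23.0 kcal/mol, the calculation finds 22.6 kcal/mol, 0.4 kcal/mol away, inside the margin.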